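Notes to self, reading the groups at the reacting atoms straight off the drawing: `C[C:2](=[N:4]/N)/[C:1](C)=[CH:3]/N>>C[C:2]1=[C:1](C)[CH:3](N)[N:4]1N`.

A class here gathers steps in which the same bonds change; in this step a carbon-nitrogen bond forms, a carbon-carbon single bond becomes a double bond, a carbon-carbon double bond becomes a single bond and a carbon-nitrogen double bond becomes a single bond; its fellow members are steps that start from one molecule, from a public data set, recomputed here.

Of a structure only the changing bonds, and which of them have an atom in common, decide on membership; 9 non-hydrogen atoms is the largest member's size.

The reactant is an open chain. C3 carries an amino group and one hydrogen and is doubly bonded to C1. C1 carries a methyl group and is singly bonded to C2. C2 carries another methyl group and is doubly bonded to N4, and N4 carries an amino group of its own through a nitrogen-nitrogen single bond. The chain of reacting atoms reads N4, C2, C1, C3, with an amino group on each of its two ends. C3-N4 forms and joins those ends. C1-C3 drops to a single bond, C2-N4 drops to a single bond, and C2-C1 rises to a double bond. At the saddle point the reacting atoms form a ring of four atoms. The product holds a four-membered ring with a new double bond between the two methyl-bearing carbons. N4 now has three single bonds, to C2, to C3 and to its amino group, and C3 now bears its amino group, one hydrogen, and single bonds to C1 and N4.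

B3LYP-D3(BJ)/def2-SVP, gas phase, for energies, geometries and harmonic frequencies alike; in this class one molecule passes through the saddle point, and both barriers count from the minimum at the reactant end of the path.

The zero-point energy is the vibrational energy left at absolute zero; the saddle point's share less the starting point's is added to the electronic barrier.

This step's barrier goes from 52.4 kcal/mol in electronic energy to 50.4 kcal/mol with zero-point energy: by -2.0 kcal/mol.

212 steps counted for the class: a median correction of -1.3 kcal/mol, four in five between -2.0 kcal/mol and -0.8 kcal/mol; this step's correction lies at the lower end of that range.

A margin of 0.7 kcal/mol around the electronic barrier less 1.3 kcal/mol took in at least four in five of these steps: keep it for a further step.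

Tried on this step: 52.4 kcal/mol with 1.3 kcal/mol taken off comes to 51.1 kcal/mol; the calculation gives 50.4 kcal/mol: 0.7 kcal/mol off, inside the margin.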